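Student: How can one saddle point have several barriers?

Tutor: Look at the groups around the reacting atoms in this step: `c12c3c(c4c(o3)ccc3c4C[N:8](CO3)C3CC3)c(oc1cc(cc2)O)=O.C=C[CH2:6][Br:4]>>C=C[CH2:6][N@@+:8]1(C2CC2)COc2ccc3oc4c5ccc(O)cc5oc(=O)c4c3c2C1.[Br-:4]`. On the left, N8 stands in a ring, bonded to two methylene carbons of that ring and to a cyclopropyl group, and it carries no charge. C6 is a methylene carbon between Br4 and a vinyl group. On the right, N8 has C6 as its fourth carbon neighbour and bears a formal positive charge, and Br4 stands alone as bromide. So N8-C6 forms and C6-Br4 breaks.

The change drawn is a substitution of halide by a tertiary amine.

Two questions stand open for its saddle point. In which kind of energy is its height quoted? And from which zero is it counted?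

Take one convention: the scale is gas-phase electronic energy, from the isolated molecules, unless said otherwise. A neural network potential named OrbMol v2 produced both geometries and energies. The step then has a 21.4 kcal/mol barrier above the isolated molecules, in electronic energy. The barrier is that of a single starting conformer.

Now change the kind of energy, going from the bare electronic energy straight to free energy with its low modes treated after Grimme. That treatment places each vibration between an oscillator and a free rotor, and the softer the vibration, the closer it stands to the rotor. In free energy this step has a 36.5 kcal/mol barrier above the isolated molecules, in free energy (1 atm, 298 K, low modes treated after Grimme). On the scale of free energy, the barrier counted from the separated molecules lies 15.1 kcal/mol above its value in electronic energy.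

Now the zero. The two partners can be counted as separate molecules, or as the pair they form, which is a minimum of its own on the reactant side. The same saddle point carries a 27.5 kcal/mol barrier above the partners' complex, in electronic energy. Counting from the two partners' complex instead of the isolated molecules adds 6.1 kcal/mol to the electronic barrier. With free energy in its place, the saddle point carries a 30.2 kcal/mol barrier above the complex of the two partners, in free energy. The potential imitates ωB97M-V/def2-TZVPD.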